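Start with what the forecaster could see, and what it could not. It had the structures, the bonds that change, the level and the medium, and it had no number of the calculation. You sit in the same seat now, with the reaction as drawn: `CC[N-:3]/[N+:2](C)=[N:4]/C.C[C:9]#[C:7]Br>>CC[N:3]1[N:2](C)[N:4](C)[C:7](Br)=[C:9]1C`.

As drawn, from left to right, this step is a 1,3-dipolar cycloaddition of an azimine to an alkyne.

Partner A is `CC[N-:3]/[N+:2](C)=[N:4]/C`, which bears N2, N3 and N4, and partner B is `C[C:9]#[C:7]Br`, which bears C7 and C9.

What can you read off the drawing? N3 carries the ethyl group and the formal negative charge. N2 carries a methyl group and the formal positive charge, and it is double-bonded to N4, which bears a methyl group of its own. In the alkyne, C7 carries the bromine and C9 carries a methyl group, with a triple bond between them. On the right of the arrow you find a ring of five atoms: N3, N2, N4, C7 and C9. Two bonds form, N4-C7 and N3-C9. N4-N2 drops to a single bond, and C7-C9 is drawn as a double bond.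

What would somebody make of this with no computer at hand? The forecaster reasoned that N3 would be the nucleophilic end of the chain, and that N4 would be the weaker partner. It expected N3-C9 to be noticeably more advanced than N4-C7 at the transition state, with N4-C7 still stretched out. How high should the barrier be? The forecaster judged partner A to be a high-energy dipole. It expected a strongly exothermic step with a low barrier, and it thought that a small energy gap between the partners would keep the barrier low. And where on the path should the transition state sit? The forecaster concluded that a step this exothermic should have an early transition state, with both new bonds still beyond bonding range.

Now turn to the calculation, and begin with the geometry. The search ends at a saddle point with a single imaginary frequency of 365i cm-1. The path runs in one stage, and along the path N3-C9 and N4-C7 change together.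

Take the bond to the bromine-bearing carbon. The optimised structure has an N4-C7 distance of 2.18 Å at the transition state.

The forecast of 2.40 Å for N4-C7 came out 0.22 Å too long.

At the other end of the forming ring, you find an N3-C9 distance of 2.22 Å.

The forecast of 2.15 Å for N3-C9 came out 0.07 Å too short, which counts as a hit.

Set the two side by side: N3-C9 at the transition state, 2.22 Å, is longer than N4-C7, 2.18 Å. For scale, the path ends with an N4-C7 distance of 1.41 Å at the product end of the path and an N3-C9 distance of 1.45 Å.

Distances are one measure, and bond orders are another. By bond order is meant the Wiberg bond order in the IAO basis, by charge the IAO charge, at B3LYP-D3(BJ)/def2-SVP. How far have the new bonds come? The saddle point carries a bond order of 0.32 for N4-C7 at the transition state and a bond order of 0.30 for N3-C9. What of the bonds already there? Here you read a bond order of 1.31 for N4-N2, a bond order of 1.32 for N3-N2 and a bond order of 2.42 for C7-C9. Back to the two new bonds: at the transition state, N4-C7 and N3-C9 are about equally far along. Next comes the motion across the saddle point. N4-C7 makes up 51% of the stretching of the two forming bonds in the imaginary mode, and N3-C9 makes up 49% of the stretching of the two forming bonds in the imaginary mode. On average the two forming bonds stand at 30% of their change in bond order at the transition state.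

The blind forecast that the transition state would be early holds: the transition state is early.

That leaves the energies, and one convention has to come before them. Barriers are counted from the separated molecules; unless something else is named they are given in electronic energy, in the gas phase, at ωB97M-V/def2-TZVP//B3LYP-D3(BJ)/def2-SVP. Over the whole step, the calculation arrives at a reaction energy in electronic energy between the separate, relaxed molecules of the two sides at ωB97M-V/def2-TZVP//B3LYP-D3(BJ)/def2-SVP in the gas phase that comes to -59.3 kcal/mol.

What does it cost to reach the saddle point? Split the climb into the bending of each partner and the attraction between them. The 15.4 kcal/mol of electronic energy to distort partner A, the 14.3 kcal/mol of electronic energy to distort partner B and the electronic interaction energy of -17.0 kcal/mol between them add up to the barrier of 12.7 kcal/mol in electronic energy above the separated molecules at B3LYP-D3(BJ)/def2-SVP in the gas phase. Which partner pays for the bending? Here, the electronic distortion energy of partner B at B3LYP-D3(BJ)/def2-SVP in the gas phase, 14.3 kcal/mol, is smaller than that of partner A, 15.4 kcal/mol.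

What happens once a surrounding medium enters the model? Going from the gas phase to a conductor-like polarizable continuum model of toluene at B3LYP-D3(BJ)/def2-SVP, in electronic energy, raises the barrier, counted from the separated molecules, by 1.7 kcal/mol. For the polar case, going from the gas phase to the SMD (solvation model based on density) continuum model of acetonitrile at B3LYP-D3(BJ)/def2-SVP, in electronic energy, raises the barrier, counted from the separated molecules, by 2.4 kcal/mol.

Now for the barrier itself, method by method. With the saddle point and the minima on both sides kept as optimised at B3LYP-D3(BJ)/def2-SVP, the barrier in electronic energy above the separated molecules in the gas phase comes to 12.7 kcal/mol at B3LYP-D3(BJ)/def2-SVP, 21.7 kcal/mol at B3LYP/6-31G(d), 18.4 kcal/mol at M06-2X/def2-TZVP, 12.3 kcal/mol at PBE0-D3(BJ)/def2-SVP and 17.3 kcal/mol at ωB97M-V/def2-TZVP.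

The blind forecast of 12.0 kcal/mol for the barrier in electronic energy above the separated molecules at ωB97M-V/def2-TZVP//B3LYP-D3(BJ)/def2-SVP in the gas phase came out 5.3 kcal/mol too low.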